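What is the barrier of this step, and which numbers can rightly carry that name? In the reactant of `C[c:4]1[n:2][n:3](-c2ccc([N+](=O)[O-])cc2)[c:7](=O)[o:6]1>>C[C:4]#[N+:2][N-:3]c1ccc([N+](=O)[O-])cc1.O=[C:7]=[O:6]`, C4 carries a methyl group, N3 carries a para-nitrophenyl group, and C7 is doubly bonded to an oxygen outside the ring and stands between N3 and O6. The reactant is a five-membered ring. As drawn, from left to right, this step is a loss of carbon dioxide from a 1,3,4-oxadiazol-2(3H)-one to a nitrile imine. Two bonds break, C4-O6 and N3-C7. In the products C4-N2 is drawn as a triple bond and C7-O6 as a double bond, with a positive charge on N2 and a negative charge on N3.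

Three things are open. How high is the saddle point between the two ends of the path? How does that figure shift from one kind of energy to the next? From which minimum is it counted?

Energies are given in electronic energy at ωB97M-V/def2-TZVP//B3LYP-D3(BJ)/def2-SVP in the gas phase, unless something else is named, and a barrier is counted from the reactant at its lowest located minimum. The bare electronic energy gives the step a barrier of 58.7 kcal/mol in electronic energy above the reactant at its lowest located minimum at ωB97M-V/def2-TZVP//B3LYP-D3(BJ)/def2-SVP in the gas phase.

The first correction is the zero-point energy, and the step then has a barrier of 55.1 kcal/mol in electronic energy with zero-point energy above the reactant at its lowest located minimum at ωB97M-V/def2-TZVP//B3LYP-D3(BJ)/def2-SVP in the gas phase. As for the shift itself, going from electronic energy to electronic energy with zero-point energy at B3LYP-D3(BJ)/def2-SVP in the gas phase lowers the barrier, counted from the reactant at its lowest located minimum, by 3.6 kcal/mol. Enthalpy is the next kind, with a barrier of 56.0 kcal/mol in enthalpy above the reactant at its lowest located minimum at ωB97M-V/def2-TZVP//B3LYP-D3(BJ)/def2-SVP in the gas phase. Here too the shift can be named: going from electronic energy to enthalpy at B3LYP-D3(BJ)/def2-SVP in the gas phase lowers the barrier, counted from the reactant at its lowest located minimum, by 2.7 kcal/mol.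

Free energy comes next, and its harmonic form gives a barrier of 53.2 kcal/mol in free energy (harmonic, 1 atm) above the reactant at its lowest located minimum at ωB97M-V/def2-TZVP//B3LYP-D3(BJ)/def2-SVP in the gas phase. The shift is plain as well: going from electronic energy to free energy (harmonic, 1 atm) at B3LYP-D3(BJ)/def2-SVP in the gas phase lowers the barrier, counted from the reactant at its lowest located minimum, by 5.5 kcal/mol. The treatment of the low modes after Grimme brings a barrier of 53.8 kcal/mol in free energy (low modes after Grimme, 1 atm) above the reactant at its lowest located minimum at ωB97M-V/def2-TZVP//B3LYP-D3(BJ)/def2-SVP in the gas phase. For this form, going from electronic energy to free energy (low modes after Grimme, 1 atm) at B3LYP-D3(BJ)/def2-SVP in the gas phase lowers the barrier, counted from the reactant at its lowest located minimum, by 4.9 kcal/mol.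

A standard state names the pressure or the concentration to which every species in a free energy is referred. With the harmonic form, the molar standard state brings a barrier of 53.2 kcal/mol in free energy (harmonic, 1 M) above the reactant at its lowest located minimum at ωB97M-V/def2-TZVP//B3LYP-D3(BJ)/def2-SVP in the gas phase. With the low modes after Grimme, it brings a barrier of 53.8 kcal/mol in free energy (low modes after Grimme, 1 M) above the reactant at its lowest located minimum at ωB97M-V/def2-TZVP//B3LYP-D3(BJ)/def2-SVP in the gas phase.

Now the starting point of the count. The reactant is a single molecule, and so no complex of two partners enters. The minimum at the reactant end of the path is a zero of its own, and the electronic energy counted from there comes to a barrier of 58.7 kcal/mol in electronic energy above the minimum at the reactant end of the path at ωB97M-V/def2-TZVP//B3LYP-D3(BJ)/def2-SVP in the gas phase.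

Where does the step lead? The products are `CC#[N+][N-]c1ccc([N+](=O)[O-])cc1` and `O=C=O`. The calculation finds a 35.7 kcal/mol reaction energy in electronic energy between the minima at the two ends of the path at B3LYP-D3(BJ)/def2-SVP in the gas phase. It also finds a 41.2 kcal/mol reaction energy in electronic energy between the minima at the two ends of the path at ωB97M-V/def2-TZVP//B3LYP-D3(BJ)/def2-SVP in the gas phase.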